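The 3-pyridyl member: `CN1[CH2:1][C:2](c2cccnc2)=[C:4](C)[CH2:6]1>>Cn1[cH:1][c:2](-c2cccnc2)[c:4](C)[cH:6]1.[H][H]`

The isopropyl member: `CC(C)[C:2]1=[C:4](C)[CH2:6]N(C)[CH2:1]1>>CC(C)[c:2]1[c:4](C)[cH:6]n(C)[cH:1]1.[H][H]`

One class holds both reactions shown: taken from left to right as drawn, either one is a loss of dihydrogen from a five-membered ring (a 1,4-elimination across the ring).

In the 3-pyridyl member and the isopropyl member alike, the left-hand side is one molecule with a five-membered ring made of a nitrogen and the carbons C1, C2, C4 and C6. The nitrogen bears a methyl group and is bonded to C1 and C6, each of which carries two hydrogens, H1 being one of those on C1 and H6 one of those on C6. C2 and C4 are joined by a double bond, and C4 bears a methyl group. The right-hand side is two molecules: dihydrogen and a pyrrole ring built from the same five ring atoms. The bond changes are the same for both members. H1-H6 is the new bond, C1-H1 breaks and C6-H6 breaks. With the pyrrole ring written in alternating bonds, C1-C2 and C4-C6 are double bonds, and C2-C4 drops to a single bond. The one group that is changed is the substituent on C2: a 3-pyridyl group, joined through a ring carbon, in the 3-pyridyl member, and an isopropyl group, joined through its central carbon, in the isopropyl member. On both sides this group stands on C2, an atom of the changing ring bonds, next to C1; C4 separates C2 from C6.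

The four numbers rest on the structures optimised at B3LYP-D3(BJ)/def2-SVP, on which the harmonic frequencies are computed at the same level; lower means more negative or less positive, and a lower member is named only where the two differ by more than 1.0 kcal/mol; what is compared throughout is the reaction energy at B3LYP-D3(BJ)/def2-SVP in the gas phase; a reaction energy is, for both members, the difference between the separate, relaxed molecules of the two sides, left-hand side subtracted from right-hand side; in the free energies the temperature is 298.15 K and each molecule is an ideal gas at 1 atm; where one molecule becomes two, vibration is traded for the free motion of a further molecule, and the entropy so gained puts the reaction energy in free energy below the electronic one.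

The 3-pyridyl member's reaction energy in electronic energy amounts to 5.7 kcal/mol, the isopropyl member's to 6.8 kcal/mol; the two differ by 1.1 kcal/mol, with the 3-pyridyl member the lower.

For the reaction energy in free energy the calculation returns -9.0 kcal/mol for the 3-pyridyl member and -8.3 kcal/mol for the isopropyl member; with a difference of 0.7 kcal/mol no lower member is named.

Subtracting the 3-pyridyl member's reaction energy from the isopropyl member's gives the energy of a formal exchange: the isopropyl member's reaction forwards, the 3-pyridyl member's backwards.

The 3-pyridyl member's reaction energy shifts by -14.7 kcal/mol between electronic energy and free energy; the isopropyl member's shifts by -15.1 kcal/mol; the difference reads +1.1 kcal/mol in electronic energy and +0.7 kcal/mol in free energy and so changes by 0.4 kcal/mol.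

The count for this class covers 213 pairs built from 178 reactions: the median sizes are 14.7 kcal/mol for the shift of a reaction energy and 0.2 kcal/mol for the change of a difference; in eight pairs out of ten the change stays at 0.4 kcal/mol or less; ranking is possible in electronic energy for 88 pairs: in free energy the ranking comes out the same in 74, opposite in none, too close to call in 14; this pair is part of that count.

If the pair is a new one of this class, the difference in free energy can be put equal to the one in electronic energy, a rule that is off by 0.4 kcal/mol or less eight times out of ten; the lower member stays the lower in 74 of 88 pairs that can be ranked; one reaction energy alone shifts by 14.7 kcal/mol in the median, at least double the 0.2 kcal/mol of a difference; what is measured is the change of the kind of energy, not the error of the harmonic treatment.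

The rule, applied to this pair, misses by 0.4 kcal/mol, within the 0.4 kcal/mol allowed; and a ranking is possible in electronic energy (the 3-pyridyl member lower) but not in free energy.

How often such an estimate holds was counted on some computed cases of the class; for further cases it may hold less often.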